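In `C=C/[CH:2]=[N+:8](/C)[O-:3].FC(F)[C:1]#[CH:9]>>C=C[C@@H:2]1[N:8](C)[O:3][C:1](C(F)F)=[CH:9]1`, a vinyl group sits on C2 of the nitrone, next to one hydrogen on the same carbon, and a methyl group sits on N8. C2 and N8 are joined by a double bond. N8 carries a formal positive charge, and O3, bonded to N8, carries a formal negative charge. The three atoms C2, N8 and O3 make up a chain whose two ends are C2 and O3. The second molecule is a terminal alkyne: C9 bears a hydrogen, C1 bears a difluoromethyl group with its two fluorines, and a triple bond joins C9 and C1. At the carbon end of the chain, C2-C9 forms, linking the vinyl-bearing carbon to the terminal alkyne carbon. At the oxygen end, O3-C1 forms, linking oxygen to the carbon with the difluoromethyl group. C2-N8 drops to a single bond, and C9-C1 drops to a double bond. The product is a neutral ring of five atoms. C2 is a stereocentre in it.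

This reaction's class has a card (the numbers of one class's reactions, counted together), which rests on 55 reactions of our own computing; each is, as drawn, a 1,3-dipolar cycloaddition of a nitrone to an alkyne; without exception they pair a nitrone with a terminal alkyne; for each the path counted is the one that bonds the substituted carbon of the alkyne to the oxygen end of the dipole. All energies here are electronic, at ωB97M-V/def2-TZVP//B3LYP-D3(BJ)/def2-SVP in the gas phase, and a barrier is measured from the separated molecules. From 8.0 kcal/mol to 12.7 kcal/mol run the middle eight tenths of the card's barriers; the median of all is 10.6 kcal/mol. With each member left out in turn, the median of the others misses its barrier by 1.5 kcal/mol on the mean and comes within two kcal/mol for 67% of them. This reaction's own estimate, made without it, is 10.5 kcal/mol. Calculated, this reaction's barrier is 10.6 kcal/mol. The range of eight in ten of the card's barriers has this one inside it. The estimate stands 0.1 kcal/mol too low, which is smaller than the 1.5 kcal/mol that the card errs by on the mean. At the saddle point, C2-C9: between 2.13 Å and 2.20 Å in eight of ten of the card's reactions, 2.16 Å by the card's estimate, 2.20 Å in the calculation; O3-C1: between 2.07 Å and 2.24 Å in eight of ten of the card's reactions, 2.16 Å by the card's estimate, 2.03 Å in the calculation.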